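`C/[N:5]=[N+:3](\C)[N-:8]C(=O)C(F)(F)F.c1ccc([C:9]#[CH:2])nc1>>C[N:5]1[N:3](C)[N:8](C(=O)C(F)(F)F)[CH:2]=[C:9]1c1ccccn1`

`C/[N:5]=[N+:3](\C)[N-:8]C(=O)C(F)(F)F.CC(C)[C:9]#[CH:2]>>CC(C)[C:9]1=[CH:2][N:8](C(=O)C(F)(F)F)[N:3](C)[N:5]1C`

Each of the two reactions drawn here, read from left to right, is a 1,3-dipolar cycloaddition of an azimine to an alkyne.

Both the 2-pyridyl member and the isopropyl member start from the same azimine, a chain of three nitrogen atoms, N5, N3 and N8. N5 carries a methyl group and is double-bonded to N3. N3 carries a second methyl group and a formal positive charge. N8 carries a formal negative charge and a trifluoroacetyl group, attached through its carbonyl carbon. The partner in each member is a terminal alkyne with the triple bond C9-C2, and C2 bears hydrogen. In both members two bonds form: N5-C9 joins one end of the nitrogen chain to the substituted alkyne carbon, and N8-C2 joins the other end to the terminal alkyne carbon. No bond breaks as drawn. N5-N3 drops to a single bond, and C9-C2 drops to a double bond. The one group that is changed sits directly on C9, an atom that gains a bond. In the 2-pyridyl member, C9 carries a pyridine ring, attached through the ring carbon next to the ring nitrogen. In the isopropyl member, C9 carries an isopropyl group, attached through its central carbon. Each product is a five-membered ring of three adjacent nitrogen atoms and two carbon atoms, with no formal charges, and every substituent stays on the atom that carried it in the reactants.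

Either member's barrier starts from the separated molecules; gaps of 1.0 kcal/mol or less are left uncalled; the kind of energy and the level stay the same throughout: electronic energy, at B3LYP-D3(BJ)/def2-SVP; the geometries come from the gas phase for both media. In the gas phase one finds a barrier of 2.3 kcal/mol for the 2-pyridyl member and of 5.8 kcal/mol for the isopropyl member: the two lie 3.5 kcal/mol apart, and the 2-pyridyl member has the lower barrier. The barriers in a conductor-like polarizable continuum model of acetonitrile are 9.9 kcal/mol for the 2-pyridyl member and 11.0 kcal/mol for the isopropyl member: the two lie 1.1 kcal/mol apart, and the 2-pyridyl member has the lower barrier. From the gas phase to the conductor-like model of acetonitrile the 2-pyridyl member's barrier moves by +7.6 kcal/mol and the isopropyl member's by +5.2 kcal/mol; the gap, the isopropyl member's barrier less the 2-pyridyl member's, goes from +3.5 kcal/mol to +1.1 kcal/mol: a move of 2.4 kcal/mol. With 354 pairs of 297 reactions of this class counted, a gap moves by 1.1 kcal/mol in the median where a barrier moves by 3.7 kcal/mol (sizes alone), and by 2.1 kcal/mol or less in eight pairs of ten; of the 213 pairs with a called gap in the gas phase the order is the same in the conductor-like model of acetonitrile for 173, the other way round for 2 and too close to call for 38; this pair is one of those counted. With a further pair of the class in view, the gap in the gas phase carries over to the conductor-like model of acetonitrile as it is, within 2.1 kcal/mol in eight cases of ten; a single barrier is another matter: its median move, 3.7 kcal/mol, is at least twice the gap's, 1.1 kcal/mol; how true the continuum model is lies outside these numbers. This pair's own move of the gap, 2.4 kcal/mol, lies beyond the 2.1 kcal/mol that covers eight cases of ten; and the order stands: the lower barrier is the 2-pyridyl member's in the gas phase and in the conductor-like model of acetonitrile.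

How often such an estimate holds was counted on some computed cases of the class; for further cases it may hold less often.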